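The bonds to be made and broken are read from the labelled atoms of the reaction `C[C:6](=[CH2:7])[N-:3][N+:2]#[C:4]c1ccccc1>>C[C:6]1=[N:3][N:2]=[C:4](c2ccccc2)[CH2:7]1`. As drawn, from left to right, this step is a 1,5-electrocyclisation of an N-vinyl nitrile imine. The reactant `[CH2:7]=[C:6](C)[N-:3][N+:2]#[C:4]c1ccccc1` holds its reacting atoms in an open chain of five, running from the methylene end C7 through C6, N3 and N2 to C4. In this chain C7 is double-bonded to C6, C6 is singly bonded to N3, and N2 is triply bonded to C4. N3 carries a formal negative charge and N2 a formal positive charge. The product `C[C:6]1=[N:3][N:2]=[C:4](c2ccccc2)[CH2:7]1` is a five-membered ring built from those same five atoms, and it carries no formal charges. One bond forms, C4-C7, and it joins the two ends of the chain. No bond between two labelled atoms is gone on the product side; the others, apart from N2-N3, differ in their drawn order. C6-C7 drops to a single bond. N3-C6 rises to a double bond. C4-N2 is triple in the reactant and double in the product. At the new bond, C4 bears the phenyl group and C7 bears two hydrogens, while C6, the ring neighbour of C7, bears a methyl group. Electronic energies in the gas phase are used throughout; the geometries come from B3LYP-D3(BJ)/def2-SVP and stay the same at both levels; by reaction energy is meant the difference between the reactant and the product, each at its lowest located minimum. This step's reaction energy is -45.1 kcal/mol at M06-2X/def2-TZVP and -51.4 kcal/mol at ωB97M-V/def2-TZVP: a shift of -6.3 kcal/mol. Within the class, over 133 counted steps, the median shift is -5.8 kcal/mol, with eight of ten between -6.5 kcal/mol and -5.1 kcal/mol; this step, one of those counted, lies inside that span. For a further step of this class, its reaction energy at M06-2X/def2-TZVP less 5.8 kcal/mol stands for the one at ωB97M-V/def2-TZVP, with a margin of 0.7 kcal/mol, as far as that span reaches from the median; the margin tells how well the one level can stand in for the other in this class, not how accurate either is. On this step: -45.1 kcal/mol less 5.8 kcal/mol gives -50.9 kcal/mol; the calculation at ωB97M-V/def2-TZVP has -51.4 kcal/mol; 0.5 kcal/mol apart, inside the margin.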